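As drawn in `[H]/N=[C:3](/C)[O:6][CH2:9][C:8](=C)C>>[O:6]=[CH2:9].[H]/N=[C:3](\C)[C:8](=C)C`, C3 carries a methyl group and a nitrogen that is double-bonded to it and bears one hydrogen, while C8 carries a methyl group and a methylene end joined by a double bond. A carbon-carbon bond forms, a carbon-carbon bond breaks, a carbon-oxygen bond breaks and a carbon-oxygen single bond becomes a double bond: this step and the other members of its class, steps that start from one molecule, taken from two public data sets and computed anew, share this pattern of bonds. In the steps of one class the same bonds change and the same ones share an atom; the members have at most 10 non-hydrogen atoms. The reactant is an open chain in which O6 links C3 to C9, a methylene carbon, and C9 is joined to C8 by a single bond. C3 and C8 stand three bonds apart along that chain. C3-C8 forms, C9-C8 breaks and C3-O6 breaks, while C9-O6 rises to a double bond. At the saddle point the reacting atoms C3, O6, C9 and C8 form a ring of four atoms. O6 and C9 leave as formaldehyde, in which O6 bears C9 alone and C9 bears O6 and its two hydrogens. The other product is an open-chain imine: C3 now bears C8 where O6 stood, and C8 now bears C3 where C9 stood, which places the carbon-nitrogen double bond and the carbon-carbon double bond on neighbouring carbons. Electronic energies in the gas phase, barriers from the minimum at the reactant end of the path; both levels on geometries from B3LYP-D3(BJ)/def2-SVP. This step's barrier is 94.9 kcal/mol at B3LYP/def2-SVP and 93.3 kcal/mol at B3LYP-D3(BJ)/def2-SVP: it moves by -1.6 kcal/mol. Among the 107 steps of its class computed alike the median move is -1.2 kcal/mol; between -2.2 kcal/mol and -0.3 kcal/mol lie eight of ten: this step lies inside that span. For a next step computed alike expect the barrier at B3LYP-D3(BJ)/def2-SVP within 1.0 kcal/mol of its barrier at B3LYP/def2-SVP plus the class's median: it held in eight of ten or more of these steps. Left as it stands, this step's 94.9 kcal/mol at B3LYP/def2-SVP lies 1.6 kcal/mol from its barrier at B3LYP-D3(BJ)/def2-SVP; once the median is added the distance is 0.4 kcal/mol (the sum: 93.7 kcal/mol): within the allowance. This step belongs to the 107 steps counted.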